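Two bonds have to be made in `COC(=O)[N-:3][N+:7](C)=[CH2:5].COC(=O)O[CH:2]=[CH2:4]>>COC(=O)O[C@H:2]1[CH2:5][N:7](C)[N:3](C(=O)OC)[CH2:4]1`: C5-C2 forms and N3-C4 forms. C5-N7 drops to a single bond, and C2-C4 drops to a single bond. Nothing else in the drawing changes its connections. As drawn, from left to right, this step is a 1,3-dipolar cycloaddition of an azomethine imine to an alkene.

Look at the partners. N3 carries the methoxycarbonyl group and the formal negative charge. N7 carries a methyl group and the formal positive charge, and C5 is a methylene double-bonded to N7. On the alkene, C2 carries the methoxycarbonyloxy group through oxygen, and C4 is the bare methylene end. The product is a five-membered ring with two neighbouring nitrogens. The transition state of this step is endo.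

Anyone planning this reaction has plain questions. How high is the barrier? Which figure deserves that name when several kinds of energy are on offer? Where does the step lead?

Here the level is ωB97M-V/def2-TZVP//B3LYP-D3(BJ)/def2-SVP in the gas phase, energies are told in electronic energy and a barrier is measured from the separated molecules, save where something else is named. The saddle point comes out with a 6.2 kcal/mol barrier above the separated molecules, in electronic energy at ωB97M-V/def2-TZVP//B3LYP-D3(BJ)/def2-SVP in the gas phase.

What does zero-point energy do to that figure? The calculation has a 7.6 kcal/mol barrier above the separated molecules, in electronic energy with zero-point energy at ωB97M-V/def2-TZVP//B3LYP-D3(BJ)/def2-SVP in the gas phase. At B3LYP-D3(BJ)/def2-SVP in the gas phase, electronic energy with zero-point energy in place of electronic energy raises the barrier, counted from the separated molecules, by 1.4 kcal/mol.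

Enthalpy is the next correction to try. Here the saddle point stands at a 7.1 kcal/mol barrier above the separated molecules, in enthalpy at ωB97M-V/def2-TZVP//B3LYP-D3(BJ)/def2-SVP in the gas phase. At B3LYP-D3(BJ)/def2-SVP in the gas phase, enthalpy in place of electronic energy moves the barrier, counted from the separated molecules, by 0.9 kcal/mol: the two values count as about the same.

Free energy comes next, starting from the plain harmonic treatment. Its figure is a 21.0 kcal/mol barrier above the separated molecules, in free energy (harmonic, 1 atm) at ωB97M-V/def2-TZVP//B3LYP-D3(BJ)/def2-SVP in the gas phase.

Soft vibrations can be handled another way: the treatment of low modes after Grimme places each vibration's entropy between that of a harmonic oscillator and that of a free rotor, the softer the vibration the closer to the rotor, while zero-point energy and enthalpy stay harmonic. That treatment yields a 21.8 kcal/mol barrier above the separated molecules, in free energy (low modes after Grimme, 1 atm) at ωB97M-V/def2-TZVP//B3LYP-D3(BJ)/def2-SVP in the gas phase.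

A synthetic chemist thinks in concentrations, and that brings in the standard state. The harmonic route now yields a 19.1 kcal/mol barrier above the separated molecules, in free energy (harmonic, 1 M) at ωB97M-V/def2-TZVP//B3LYP-D3(BJ)/def2-SVP in the gas phase. The low-mode route yields a 19.9 kcal/mol barrier above the separated molecules, in free energy (low modes after Grimme, 1 M) at ωB97M-V/def2-TZVP//B3LYP-D3(BJ)/def2-SVP in the gas phase.

And where does the step lead? The geometry level has a -42.0 kcal/mol reaction energy between the minima at the two ends of the path, in electronic energy at B3LYP-D3(BJ)/def2-SVP in the gas phase. The step ends at a -46.3 kcal/mol reaction energy between the minima at the two ends of the path, in electronic energy at ωB97M-V/def2-TZVP//B3LYP-D3(BJ)/def2-SVP in the gas phase.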